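A: As drawn: `c1c(ccc(OC)c1)[C@@H]1c2sc([nH]c2SC[C@@H]1[CH:4]=[O:5])=O.C1[C@H]([N:2](CC1)[C:10]1CCCC[CH:9]=1)[C:7]([OH:3])=O>>C1CC[C@@H]([C:7](=O)[O-:3])/[N+:2]1=[C:10]1\CCCC[C@H:9]1[C@@H:4]([OH:5])[C@@H]1[C@H](c2ccc(OC)cc2)c2c([nH]c(s2)=O)SC1`. The substrate carries a six-membered ring with a sulfur atom in it, and one ring carbon bears the aldehyde group. C4 is that aldehyde carbon, double-bonded to O5. The neighbouring ring carbons are a methylene group and the carbon with the methoxyphenyl group.

B: And the other partner?

A: The cyclohexanone proline enamine holds a six-membered carbon ring and a five-membered ring with nitrogen in it. C9 carries one hydrogen and is double-bonded to C10, and C10 bears N2. The ring carbon next to N2 bears the carboxylic acid group: C7 with O3 and H3.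

B: Which bonds have to change?

A: C4-C9 forms, O5-H3 forms, and H3-O3 breaks. C10-C9 falls to a single bond, N2-C10 becomes double, and C4-O5 becomes a single bond. The product as drawn has an alcohol group on C4, a formal plus on N2 and a formal minus on O3.

A: The change drawn is an addition of a proline enamine to an aldehyde.

B: How long are C4-C9, O5-H3 and H3-O3 in the transition structure? Which oxygen is H3 nearer to there?

A: On the reactant side the acid group has an H3-O3 distance of 0.98 Å at the path's start. The saddle point shows C4-C9 measuring 1.96 Å and O5-H3 at 1.45 Å and H3-O3 at 1.05 Å at the saddle. On the product side stand C4-C9 measuring 1.58 Å at the path's product end and O5-H3 measuring 1.00 Å at the end of the path. As for H3, H3-O3 in the transition state, 1.05 Å, is shorter than O5-H3, 1.45 Å. Note that GFN2-xTB supplied the Wiberg bond orders. The computed saddle point has C4-C9 with a bond order of 0.46 in the transition state, O5-H3 with a bond order of 0.18 and H3-O3 with a bond order of 0.65.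

B: What of C10-C9, N2-C10, C4-O5 and O3-C7?

A: The same structure has C10-C9 with a bond order of 1.31 and N2-C10 with a bond order of 1.39. Beside them stand C4-O5 with a bond order of 1.44 and O3-C7 with a bond order of 1.25.

B: How large is the barrier?

A: For the energies, numbers mean gas-phase electronic energy, measured from the two partners' complex, unless said otherwise. A neural network potential named OrbMol v2 gave the coordinates and energies. The computation shows a 14.0 kcal/mol barrier for this step. The path was followed from one starting conformer.

B: And where does the step come out?

A: It comes out with a reaction energy of 0.7 kcal/mol from one end of the path to the other. The potential was fitted to ωB97M-V in def2-TZVPD. The energy of the saddle point was lowered by three tenths of a kcal/mol, to match DFT on like steps.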